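Two new bonds have to be made in `CC(=O)O[C:8]([CH:5]=[CH2:3])=[CH2:4].c1cc(C[CH:2]=[O:6])co1>>CC(=O)O[C:8]1=[CH:5][CH2:3][O:6][C@@H:2](Cc2ccoc2)[CH2:4]1`: C4-C2 and C3-O6. C2-O6 drops to a single bond, C4-C8 drops to a single bond, C5-C3 drops to a single bond, and C8-C5 rises to a double bond. The product as drawn holds a ring of six atoms: C8, C5, C3, O6, C2 and C4. The ester oxygen stands on C8 at both ends of the step, and the furan ring hangs by its methylene on C2.

As drawn, from left to right, this step is a hetero-Diels-Alder reaction of a diene with a heterodienophile.

Where does the geometry of this step come from? The saddle point and the minima on both sides were optimised at B3LYP-D3(BJ)/def2-SVP in the gas phase. At the saddle point the reacting atoms form a ring of six atoms, and the transition state is endo. Every other level named below is a single point on those geometries. Two questions are open: how high is the barrier at the geometry's own level, and how far do the numbers differ at the others?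

The first question comes with a convention. Unless the sentence names something else, read every energy as electronic energy at B3LYP-D3(BJ)/def2-SVP in the gas phase and every barrier as measured from the separated molecules. The calculation finds a barrier of 15.5 kcal/mol above the separated molecules, in electronic energy at B3LYP-D3(BJ)/def2-SVP in the gas phase. For the whole step there is a -30.6 kcal/mol reaction energy between the separate, relaxed molecules of the two sides, in electronic energy at B3LYP-D3(BJ)/def2-SVP in the gas phase.

Now another basis set. What are the two numbers at B3LYP-D3(BJ)/6-31G(d)? On those geometries the step has a barrier of 14.4 kcal/mol above the separated molecules, in electronic energy at B3LYP-D3(BJ)/6-31G(d)//B3LYP-D3(BJ)/def2-SVP in the gas phase. With it goes a -31.2 kcal/mol reaction energy between the separate, relaxed molecules of the two sides, in electronic energy at B3LYP-D3(BJ)/6-31G(d)//B3LYP-D3(BJ)/def2-SVP in the gas phase. In electronic energy in the gas phase, the change from B3LYP-D3(BJ)/def2-SVP to B3LYP-D3(BJ)/6-31G(d)//B3LYP-D3(BJ)/def2-SVP lowers the barrier, counted from the separated molecules, by 1.1 kcal/mol.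

And at B3LYP-D3(BJ)/def2-TZVP? Here the step has a barrier of 20.3 kcal/mol above the separated molecules, in electronic energy at B3LYP-D3(BJ)/def2-TZVP//B3LYP-D3(BJ)/def2-SVP in the gas phase. Its companion is a -23.4 kcal/mol reaction energy between the separate, relaxed molecules of the two sides, in electronic energy at B3LYP-D3(BJ)/def2-TZVP//B3LYP-D3(BJ)/def2-SVP in the gas phase. In electronic energy in the gas phase, the change from B3LYP-D3(BJ)/def2-SVP to B3LYP-D3(BJ)/def2-TZVP//B3LYP-D3(BJ)/def2-SVP raises the barrier, counted from the separated molecules, by 4.8 kcal/mol.

Next come the other functionals, one after another. What does B3LYP/6-31G(d) give? On the same geometries there is a barrier of 26.6 kcal/mol above the separated molecules, in electronic energy at B3LYP/6-31G(d)//B3LYP-D3(BJ)/def2-SVP in the gas phase. Beside it stands a -22.6 kcal/mol reaction energy between the separate, relaxed molecules of the two sides, in electronic energy at B3LYP/6-31G(d)//B3LYP-D3(BJ)/def2-SVP in the gas phase. In electronic energy in the gas phase, the change from B3LYP-D3(BJ)/def2-SVP to B3LYP/6-31G(d)//B3LYP-D3(BJ)/def2-SVP raises the barrier, counted from the separated molecules, by 11.1 kcal/mol.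

What of M06-2X/6-31G(d)? The step then shows a barrier of 17.4 kcal/mol above the separated molecules, in electronic energy at M06-2X/6-31G(d)//B3LYP-D3(BJ)/def2-SVP in the gas phase. With it goes a -37.2 kcal/mol reaction energy between the separate, relaxed molecules of the two sides, in electronic energy at M06-2X/6-31G(d)//B3LYP-D3(BJ)/def2-SVP in the gas phase. In electronic energy in the gas phase, the change from B3LYP-D3(BJ)/def2-SVP to M06-2X/6-31G(d)//B3LYP-D3(BJ)/def2-SVP raises the barrier, counted from the separated molecules, by 1.9 kcal/mol.

One level remains, ωB97X-D/def2-TZVP. What does it give? On those same geometries the step shows a barrier of 22.8 kcal/mol above the separated molecules, in electronic energy at ωB97X-D/def2-TZVP//B3LYP-D3(BJ)/def2-SVP in the gas phase. Its companion is a -29.9 kcal/mol reaction energy between the separate, relaxed molecules of the two sides, in electronic energy at ωB97X-D/def2-TZVP//B3LYP-D3(BJ)/def2-SVP in the gas phase. In electronic energy in the gas phase, the change from B3LYP-D3(BJ)/def2-SVP to ωB97X-D/def2-TZVP//B3LYP-D3(BJ)/def2-SVP raises the barrier, counted from the separated molecules, by 7.3 kcal/mol.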